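In `O=[C:8]=[C:9](C1CCCC1)/[CH:4]=[CH:5]\[CH:6]=[CH2:1]>>O=[C:8]1[CH2:1][CH:6]=[CH:5][CH:4]=[C:9]1C1CCCC1`, a cyclopentyl ring sits on C9, and C9 also carries the unsaturated chain that starts at C4. C9 is doubly bonded to C8, and C8 is doubly bonded to the oxygen atom, which makes a ketene unit with no hydrogen on either carbon. The step drawn here, read from left to right, is a six-electron ring closure of a dienylketene to a cyclohexa-2,4-dienone. The reactant is an open chain of six carbons, running C8, C9, C4, C5, C6, C1, and the cyclopentyl ring is its one carbon branch. The C4-C5 double bond is drawn cis, with C9 and C6 on the same side of it. Each of C4, C5 and C6 bears one hydrogen. C5-C6 is drawn as a single bond, and it links the cis alkene to the terminal alkene C6-C1, whose methylene end C1 bears two hydrogens. The two ends of the chain are thus C8, the ketene carbon that bears the oxygen atom, and C1. One bond forms: C8-C1 joins these ends, so a six-membered ring closes. No bond breaks, and no hydrogen moves from one carbon to another. The other bonds of the chain change their order. C8-C9 drops to a single bond, and so do C4-C5 and C6-C1. C9-C4 rises to a double bond, and so does C5-C6. New in the product `O=[C:8]1[CH2:1][CH:6]=[CH:5][CH:4]=[C:9]1C1CCCC1` is a six-membered carbon ring in which the ketone carbon C8 is bonded to the ring methylene C1, and C9 bears the cyclopentyl ring on a ring double bond. Both barriers are electronic energies in the gas phase, counted from the reactant at its lowest located minimum, on geometries from B3LYP-D3(BJ)/def2-SVP. 14.1 kcal/mol at M06-2X/def2-TZVP, 13.4 kcal/mol at ωB97M-V/def2-TZVP: this step's barrier moves by -0.7 kcal/mol between the two. Eight of ten of the 63 steps of its class computed alike show a move between -1.1 kcal/mol and -0.5 kcal/mol, with a median of -0.7 kcal/mol: this step lies inside that span. What to allow for on a next step of this class computed alike: 0.4 kcal/mol around the barrier at M06-2X/def2-TZVP with the class's median added, as in eight of ten or more of these steps. For this step too the sum came within the allowance: 13.4 kcal/mol, 0.0 kcal/mol from its barrier at ωB97M-V/def2-TZVP.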